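The reaction `COC(=O)[CH-:2][S@@+:7](C)[CH2:6][C:5](c1ccoc1)=[CH2:3]>>COC(=O)[C@@H:2]([CH2:3][C:5](c1ccoc1)=[CH2:6])[S:7]C` starts from a carbon, C2, that bears the ester group and a formal negative charge. C2 is bonded to S7, a formally positive sulfur that also carries a methyl group. S7 is bonded to the methylene carbon C6, and C6 is joined to C5, which bears the furyl group and a double bond to the methylene end C3. As drawn, C3-C2 forms, C6-S7 breaks, C3-C5 drops to a single bond and C5-C6 rises to a double bond. The step drawn here, read from left to right, is a [2,3]-sigmatropic rearrangement of an allylic sulfonium or ammonium ylide.

The forecaster expected the ester group on C2 to delocalise the negative charge and to raise the barrier above that of a bare ylide. The furyl group should stay about equally conjugated on both sides of the step, and the methyl group on sulfur should remain a spectator. The forecaster reasoned that the sulfur-carbon bond being broken would be weak and that the charge separation of the ylide would be relieved along the way. From the structures one would expect the ylide, with its two formal charges, to collapse to a neutral sulfide. The forecaster argued that a stronger carbon-carbon bond would replace the weak sulfur-carbon bond, and that the gas phase would give the charge-separated reactant no solvent stabilization. The reaction energy should therefore be negative.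

The next question is how high the barrier stands. Unless something else is named, an energy here is an electronic energy at ωB97M-V/def2-TZVP on geometries from B3LYP-D3(BJ)/def2-SVP in the gas phase and a barrier is counted from the reactant at its lowest located minimum. The calculation gives a 16.6 kcal/mol barrier at ωB97M-V/def2-TZVP//B3LYP-D3(BJ)/def2-SVP in the gas phase, in electronic energy, above the reactant at its lowest located minimum. On the height of this saddle point, the blind forecast of 14.0 kcal/mol for the barrier in electronic energy above the reactant at its lowest located minimum at ωB97M-V/def2-TZVP//B3LYP-D3(BJ)/def2-SVP in the gas phase came out 2.6 kcal/mol too low.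

The same saddle point carries other numbers in other kinds of energy. Next comes a 15.2 kcal/mol barrier at ωB97M-V/def2-TZVP//B3LYP-D3(BJ)/def2-SVP in the gas phase, in electronic energy with zero-point energy, above the reactant at its lowest located minimum. The enthalpy scale has a 15.3 kcal/mol barrier at ωB97M-V/def2-TZVP//B3LYP-D3(BJ)/def2-SVP in the gas phase, in enthalpy, above the reactant at its lowest located minimum. The free energy of activation is the difference in free energy between the saddle point and the reactant, the quantity that enters the rate of a step. On that scale the step has a 14.6 kcal/mol barrier at ωB97M-V/def2-TZVP//B3LYP-D3(BJ)/def2-SVP in the gas phase, in free energy (harmonic, 1 atm), above the reactant at its lowest located minimum. The treatment of low modes gives a 15.1 kcal/mol barrier at ωB97M-V/def2-TZVP//B3LYP-D3(BJ)/def2-SVP in the gas phase, in free energy (low modes after Grimme, 1 atm), above the reactant at its lowest located minimum. The other standard state gives a 14.6 kcal/mol barrier at ωB97M-V/def2-TZVP//B3LYP-D3(BJ)/def2-SVP in the gas phase, in free energy (harmonic, 1 M), above the reactant at its lowest located minimum, and with the low modes treated it gives a 15.1 kcal/mol barrier at ωB97M-V/def2-TZVP//B3LYP-D3(BJ)/def2-SVP in the gas phase, in free energy (low modes after Grimme, 1 M), above the reactant at its lowest located minimum.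

The geometries can also stay fixed while the method changes. One set of structures, the saddle point and the minima on both sides as optimised at B3LYP-D3(BJ)/def2-SVP, gives a barrier in electronic energy above the reactant at its lowest located minimum in the gas phase of 10.5 kcal/mol at B3LYP-D3(BJ)/def2-SVP, 10.2 kcal/mol at B3LYP-D3(BJ)/6-31G(d), 16.0 kcal/mol at M06-2X/def2-TZVP, 14.9 kcal/mol at ωB97X-D/def2-SVP and 16.6 kcal/mol at ωB97M-V/def2-TZVP. Taken one at a time, set against B3LYP-D3(BJ)/def2-SVP, B3LYP-D3(BJ)/6-31G(d)//B3LYP-D3(BJ)/def2-SVP moves the barrier, counted from the reactant at its lowest located minimum, by 0.3 kcal/mol: the two values count as about the same; both barriers are in electronic energy in the gas phase. Next, set against B3LYP-D3(BJ)/def2-SVP, ωB97X-D/def2-SVP//B3LYP-D3(BJ)/def2-SVP raises the barrier, counted from the reactant at its lowest located minimum, by 4.4 kcal/mol; both barriers are in electronic energy in the gas phase. Finally, set against B3LYP-D3(BJ)/def2-SVP, M06-2X/def2-TZVP//B3LYP-D3(BJ)/def2-SVP raises the barrier, counted from the reactant at its lowest located minimum, by 5.5 kcal/mol; both barriers are in electronic energy in the gas phase.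

What remains is where the step leads. The step has a -34.1 kcal/mol reaction energy at ωB97M-V/def2-TZVP//B3LYP-D3(BJ)/def2-SVP in the gas phase, in electronic energy, between the reactant and the product, each at its lowest located minimum. The blind forecast of -38.0 kcal/mol for the reaction energy in electronic energy between the reactant and the product, each at its lowest located minimum at ωB97M-V/def2-TZVP//B3LYP-D3(BJ)/def2-SVP in the gas phase came out 3.9 kcal/mol too low. The path spans a -41.0 kcal/mol reaction energy at ωB97M-V/def2-TZVP//B3LYP-D3(BJ)/def2-SVP in the gas phase, in electronic energy, between the minima at the two ends of the path. The same path also has a -42.0 kcal/mol reaction energy at B3LYP-D3(BJ)/def2-SVP in the gas phase, in electronic energy, between the minima at the two ends of the path.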